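`c1ccc(C[S@:6]([S:8][CH3:7])=[O:3])cc1`

Reading the groups off first: S6 carries a benzyl group, the oxygen O3 on a drawn double bond, and S8. S8 carries the methyl carbon C7, and H7 is one of the three hydrogens on C7.

The step as drawn: `c1ccc(C[S@:6]([S:8][CH3:7])=[O:3])cc1>>[CH2:7]=[S:8].c1ccc(C[S:6][OH:3])cc1`. The step drawn here, read from left to right, is a syn elimination of a thiosulfinate over five centres, giving a thiocarbonyl compound and a sulfenic acid.

The reactant `[CH3:7][S:8][S@:6](=[O:3])Cc1ccccc1` is a neutral molecule, with S6 drawn as a stereocentre. H7 leaves C7 and passes to O3: C7-H7 breaks and the new bond H7-O3 forms. S8-S6 breaks, which splits the molecule in two. C7-S8 rises to a double bond, and S6-O3 drops to a single bond. At the saddle point the reacting atoms H7, C7, S8, S6 and O3 form a ring of five atoms. The fragment holding C7 and S8 is thioformaldehyde, `[CH2:7]=[S:8]`, with C7 as a methylene end. The fragment holding S6 is the sulfenic acid `[OH:3][S:6]Cc1ccccc1`, where S6 has two neighbours, the benzyl carbon and O3, and O3 carries the former H7 as its hydroxyl hydrogen.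

As its zero a barrier has the reactant at its lowest located minimum; the level is B3LYP-D3(BJ)/def2-SVP throughout, and the kind of energy is electronic; the geometries are those optimised in the gas phase, and a solvent model enters by single-point energies on them. For this step the calculation gives a barrier of 18.9 kcal/mol in the gas phase and of 19.9 kcal/mol in a conductor-like polarizable continuum model of acetonitrile; the shift with the change of medium is +1.0 kcal/mol. Taking the 89 counted steps of the class together, the barrier shifts by a median of +0.9 kcal/mol, in eight of ten steps by +0.1 kcal/mol to +1.5 kcal/mol; this step, itself counted, lies within that span. When a further step of the class is taken up, the estimate of the barrier in the conductor-like model of acetonitrile is the value in the gas phase plus 0.9 kcal/mol, the margin being 0.8 kcal/mol, the span's greatest distance from the median; the margin tells how well the one medium's barrier can stand in for the other's, nothing on the continuum model's accuracy; with 0.8 kcal/mol of margin on 0.9 kcal/mol, eight cases of ten share the sign of the shift, while its size runs from +0.1 kcal/mol to +1.5 kcal/mol. This step's barrier by the rule is 18.9 kcal/mol plus 0.9 kcal/mol, which is 19.8 kcal/mol, beside 19.9 kcal/mol computed in the conductor-like model of acetonitrile, so that 0.1 kcal/mol lies between the two, inside the margin; without the 0.9 kcal/mol of the rule the gap is 1.0 kcal/mol. Oxidised sulfur needs a larger basis than def2-SVP. On the same geometries the more reliable ωB97M-V/def2-TZVP gives this step a gas-phase barrier of 29.8 kcal/mol.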